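A: How high is the barrier when the aryl ring of each of these molecules swings round its axis?

B: The source of energies and coordinates is a neural network potential, OrbMol v2. Begin with the drawings, though. Here is `CC[C@H](N(c1n[n:5]([c:4](-[c:3]2[cH:2]cc(OC)c[c:7]2[CH3:9])[n:6]1)[CH3:1])CCC)c1ccc(cc1)C(F)(F)F`, molecule A, and here is `[CH3:16][c:12]1nc(OC)c[cH:11][c:15]1-[c:13]1[n:10]n2c(c(C(CC)CC)cc2C)c([n:14]1C)=O`, molecule B.

A: What do the two share at the moving part?

B: Each shows a biaryl-type turn through the plane. In both, the axis leaves a six-membered aromatic ring and ends on a ring carbon held between two nitrogens, and in both a methoxy group sits opposite the axis on the six-membered ring.

A: And what differs there?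

B: In molecule A the swinging ring is a benzene ring, and C3-C4 ends on a five-membered ring with three nitrogens. In molecule B the swinging ring is a pyridine ring, and C15-C13 ends on a six-membered ring with three nitrogens. That ring carries a carbonyl group beside N14 and is fused to a five-membered ring.

A: Go through molecule A.

B: Next to the axis of molecule A, C7 bears a methyl group, C2 bears a hydrogen, N5 bears a methyl group and N6 is bare. In the flat form of molecule A C7 lines up with N6, and C2 with N5. Gas-phase electronic energy is meant, measured from the starting minimum. The turn passes through a saddle point 5.1 kcal/mol above the start for molecule A. A single starting conformer stands behind each barrier. The end minus the start of molecule A comes to 0.0 kcal/mol, and the two count as level. The angle between the two ring planes of molecule A moves from about 55° through 0° at the top of the barrier to about 55°. At the top of the barrier the dihedral angle C7-C3-C4-N5 of molecule A comes to 180°.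

A: What happens at the atoms that pass each other?

B: Where C7 of molecule A passes N6, H9···N6 closes to 2.54 Å at the top of the barrier. Where C2 of molecule A passes N5, H2···H1 closes to 2.07 Å at the top of the barrier.

A: And the axis itself?

B: In the starting form C3-C4 of molecule A is 1.47 Å, at the top of the barrier 1.48 Å, in the final form 1.47 Å. In the starting form the angle C2-C3-C4 of molecule A is 120°, at the top of the barrier 121°, in the final form 120°.

A: Now molecule B, with its pyridine nitrogen beside C12.

B: Around C15-C13 of molecule B, C12 bears a methyl group, C11 bears a hydrogen, N14 bears a methyl group and N10 is bare. Going through the plane brings C12 of molecule B past N10 and C11 past N14. The turn here demands a climb of 13.0 kcal/mol to the saddle point for molecule B. The twist of one ring against the other of molecule B is about 65° in the starting form, 13° at the top of the barrier and about 65° in the final form. At the top of the barrier, where C12 of molecule B meets N10, H16···N10 is down to 2.42 Å. End minus start of molecule B is 0.0 kcal/mol, too little to call one the lower.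

A: How do the two barriers compare?

B: The barrier of molecule B is 7.9 kcal/mol higher than that of molecule A.

A: Can I pin that gap on the axis?

B: These are different molecules, so a gap in barrier need not come from the axis alone. Molecule A carries a propyl group and a branched chain with a trifluoromethyl-bearing benzene ring on an amine nitrogen, and molecule B carries a methyl group and a branched alkyl group on its fused ring.

A: Did each molecule get a single route over the top?

B: One way over the top was computed per molecule, and more may exist.

A: And what stands behind the energies?

B: The potential imitates ωB97M-V/def2-TZVPD.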